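Two bonds are at stake in `C[S:6]Cc1ccc(Cl)cc1.C[CH:5](C)[Cl:3]>>C[S@@+:6](Cc1ccc(Cl)cc1)[CH:5](C)C.[Cl-:3]`: S6-C5 forms and C5-Cl3 breaks. As drawn, from left to right, this step is a bimolecular alkylation of a sulfide by an alkyl halide to a sulfonium salt.

Begin with the structures. S6 carries a methyl group and a para-chlorobenzyl group, and C5 carries two methyl groups, a hydrogen and Cl3. On the right, S6 holds three carbon groups and a formal positive charge, and Cl3 stands alone as chloride with a formal negative charge. Two neutral molecules go in and two ions come out.

What has to be known before anyone can quote a height for this step? Which kind of energy is meant, and counted from where? Does the figure stay put once vibrations, heat and a standard state enter?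

A convention has to come first: barriers are counted from the separated molecules; unless something else is named they are given in electronic energy, in a conductor-like polarizable continuum model of acetonitrile, at ωB97M-V/def2-TZVP//B3LYP-D3(BJ)/ma-def2-SVP (with p functions on hydrogen); the geometries were optimised in that medium too. On that footing the calculation finds a barrier of 23.4 kcal/mol in electronic energy above the separated molecules at ωB97M-V/def2-TZVP//B3LYP-D3(BJ)/ma-def2-SVP (with p functions on hydrogen) in a conductor-like polarizable continuum model of acetonitrile.

What does a bare electronic energy leave out? Zero-point energy is the vibrational energy that a molecule keeps even in its lowest state. With that term in place, the step shows a barrier of 22.9 kcal/mol in electronic energy with zero-point energy above the separated molecules at ωB97M-V/def2-TZVP//B3LYP-D3(BJ)/ma-def2-SVP (with p functions on hydrogen) in a conductor-like polarizable continuum model of acetonitrile.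

Does thermal energy alter the figure? For enthalpy, the computed step has a barrier of 23.5 kcal/mol in enthalpy above the separated molecules at ωB97M-V/def2-TZVP//B3LYP-D3(BJ)/ma-def2-SVP (with p functions on hydrogen) in a conductor-like polarizable continuum model of acetonitrile.

What happens on the way to free energy? Going from electronic energy to free energy (harmonic, 1 atm) at B3LYP-D3(BJ)/ma-def2-SVP (with p functions on hydrogen) in a conductor-like polarizable continuum model of acetonitrile raises the barrier, counted from the separated molecules, by 9.9 kcal/mol. The step itself then stands at a barrier of 33.3 kcal/mol in free energy (harmonic, 1 atm) above the separated molecules at ωB97M-V/def2-TZVP//B3LYP-D3(BJ)/ma-def2-SVP (with p functions on hydrogen) in a conductor-like polarizable continuum model of acetonitrile.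

Can the low vibrational modes be trusted as harmonic? With the low modes after Grimme, the figure is a barrier of 35.0 kcal/mol in free energy (low modes after Grimme, 1 atm) above the separated molecules at ωB97M-V/def2-TZVP//B3LYP-D3(BJ)/ma-def2-SVP (with p functions on hydrogen) in a conductor-like polarizable continuum model of acetonitrile.

And which standard state is meant? Moving the standard state gives a barrier of 31.4 kcal/mol in free energy (harmonic, 1 M) above the separated molecules at ωB97M-V/def2-TZVP//B3LYP-D3(BJ)/ma-def2-SVP (with p functions on hydrogen) in a conductor-like polarizable continuum model of acetonitrile. Both choices at once give a barrier of 33.1 kcal/mol in free energy (low modes after Grimme, 1 M) above the separated molecules at ωB97M-V/def2-TZVP//B3LYP-D3(BJ)/ma-def2-SVP (with p functions on hydrogen) in a conductor-like polarizable continuum model of acetonitrile.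

Where does the step lead, once the sulfonium salt and the chloride stand at the far end of the path? The step has a reaction energy of -3.6 kcal/mol in electronic energy between the minima at the two ends of the path at ωB97M-V/def2-TZVP//B3LYP-D3(BJ)/ma-def2-SVP (with p functions on hydrogen) in a conductor-like polarizable continuum model of acetonitrile. It also has a reaction energy of -7.3 kcal/mol in electronic energy between the minima at the two ends of the path at B3LYP-D3(BJ)/ma-def2-SVP (with p functions on hydrogen) in a conductor-like polarizable continuum model of acetonitrile.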